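`C[N+:8](C)([O-:6])[CH2:1][CH2:9]C1CC1`

Reacting centres as drawn: N8 carries a formal plus charge, two methyl groups, O6 with a formal minus charge, and C1, a methylene carbon. Next door, C9 is a methylene carbon too, joined to C1 and to a cyclopropyl ring of three carbons, with H9 as one of its two hydrogens. The whole step: `C[N+:8](C)([O-:6])[CH2:1][CH2:9]C1CC1>>C[N:8](C)[OH:6].C1CC1[CH:9]=[CH2:1]`. As drawn, from left to right, this step is a Cope elimination. The reactant is an amine oxide; the products are dimethylhydroxylamine and vinylcyclopropane. H9 passes from C9 to O6: H9-C9 breaks and H9-O6 forms. C1-N8 breaks in the same step, and C9-C1 rises to a double bond, the alkene of vinylcyclopropane. In dimethylhydroxylamine, N8 is a neutral amine nitrogen and O6 a hydroxyl oxygen, with neither formal charge left. All barriers rest on electronic energies from B3LYP-D3(BJ)/def2-SVP; as its zero a barrier has the reactant at its lowest located minimum; the geometries are those optimised in the gas phase, and a solvent model enters by single-point energies on them. From the gas phase to a conductor-like polarizable continuum model of toluene this step's barrier goes from 20.2 kcal/mol to 23.0 kcal/mol: the change of medium shifts the barrier by +2.8 kcal/mol. With 73 steps of this class counted, a median shift of +2.4 kcal/mol is found, and a span of +1.4 kcal/mol to +3.0 kcal/mol for eight of ten; this step is one of the counted; it lies within that span. With a further step of the class in view, add 2.4 kcal/mol to its barrier in the gas phase to estimate the one in the conductor-like model of toluene, the margin being 1.0 kcal/mol, the farthest that the span runs from its median; the margin tells how well the one medium's barrier can stand in for the other's, nothing on the continuum model's accuracy. On the present step 20.2 kcal/mol plus 2.4 kcal/mol comes out at 22.6 kcal/mol; computed in the conductor-like model of toluene, the barrier is 23.0 kcal/mol, and that leaves 0.4 kcal/mol, inside the margin; the barrier in the gas phase, left as it is, lies 2.8 kcal/mol from the value computed in the conductor-like model of toluene. This step's gas-phase barrier is better taken from ωB97M-V/def2-TZVP, which on the same geometries gives 29.3 kcal/mol.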